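`COC(=O)c1ccc([C@H:8]2[CH:7]=[CH:1][O:4]2)cc1>>COC(=O)c1ccc(/[CH:8]=[CH:7]/[CH:1]=[O:4])cc1`

`C[Si](C)(C)[C@H:8]1[CH:7]=[CH:1][O:4]1>>C[Si](C)(C)/[CH:8]=[CH:7]/[CH:1]=[O:4]`

The two reactions drawn here belong to one class: read from left to right, each is a four-electron ring opening of a 2H-oxete.

The single change between the two structures is the group on C8: the 4-(methoxycarbonyl)phenyl member carries there a benzene ring with a methyl ester in the para position, and the trimethylsilyl member carries a silicon atom with three methyl groups. Each reactant is a four-membered ring of one oxygen and three carbons, with one carbon-carbon double bond in the ring. The ring runs from O4 to C1, on to C7 and C8, and back to O4; C1 and C7 are the two carbons of the double bond, and C8 is the saturated ring carbon, with one hydrogen and the varied group. In both reactions O4-C8 breaks and the ring opens. O4-C1 rises to a double bond, C7-C8 rises to a double bond, and C1-C7 drops to a single bond. The varied group stands directly on C8, an atom of the breaking bond, and the bonds within that group stay as drawn. Each product is an open-chain unsaturated aldehyde, with O4 as the carbonyl oxygen on C1 and the varied group on C8, trans to C1 across C7-C8.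

No lower barrier is named where the two lie within 1.0 kcal/mol; a barrier means, for both members, the height above the reactant at its lowest located minimum; the barriers are given in electronic energy, all of them at B3LYP-D3(BJ)/def2-SVP; the energies in both media rest on the geometries optimised in the gas phase. The barriers in the gas phase are 17.4 kcal/mol for the 4-(methoxycarbonyl)phenyl member and 25.4 kcal/mol for the trimethylsilyl member; the 4-(methoxycarbonyl)phenyl member's is the lower by 8.0 kcal/mol. In a conductor-like polarizable continuum model of acetonitrile, the 4-(methoxycarbonyl)phenyl member has a barrier of 16.2 kcal/mol and the trimethylsilyl member one of 24.1 kcal/mol; the gap is 7.9 kcal/mol, and the lower barrier is the 4-(methoxycarbonyl)phenyl member's. The 4-(methoxycarbonyl)phenyl member's barrier moves by -1.2 kcal/mol from the gas phase to the conductor-like model of acetonitrile, the trimethylsilyl member's by -1.3 kcal/mol; the gap, the trimethylsilyl member's barrier less the 4-(methoxycarbonyl)phenyl member's, goes from +8.0 kcal/mol to +7.9 kcal/mol: a move of 0.1 kcal/mol. Across 368 counted pairs of 264 reactions in this class, a gap moves by 0.4 kcal/mol in the median where a barrier moves by 1.8 kcal/mol (sizes alone), and by 0.9 kcal/mol or less in eight pairs of ten; counted over the 296 pairs whose gap is called in the gas phase: the same order in the conductor-like model of acetonitrile in 287, the other order in none, too close to call in 9; the count takes in this pair too. When a further pair of the class is taken up, the gap in the conductor-like model of acetonitrile is usually found within 0.9 kcal/mol of the gap in the gas phase; a single barrier is another matter: its median move, 1.8 kcal/mol, is at least twice the gap's, 0.4 kcal/mol; these numbers are on the change of medium alone, not on how true the continuum model is. The gap of this pair moves by 0.1 kcal/mol, which lies within the 0.9 kcal/mol that covers eight cases of ten; and the order stands: the lower barrier is the 4-(methoxycarbonyl)phenyl member's in the gas phase and in the conductor-like model of acetonitrile.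

How often such an estimate holds was counted on some computed cases of the class; for further cases it may hold less often.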